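The two partners are `C=NN` and `CNN=C=O`, and their labelled forms `N[N:9]=[CH2:2]` and `C[NH:3][N:5]=[C:8]=O` show which groups surround the reacting atoms. In the hydrazone, the methylene carbon C2 is doubly bonded to N9, and N9 carries a terminal amino group. In the other partner, N3 bears a methyl group and the hydrogen H3. N3 is singly bonded to N5, which is the nitrogen end of a cumulated unit with C8 in the middle and an oxygen at the far end. The product `C/[N:3]=[N:5]/[C:8](=O)[N:9](N)[CH3:2]` tells what has to happen. N9-C8 forms and joins the two molecules. C2-H3 forms and turns the methylene group into a methyl group. N3-H3 breaks. N5-N3 rises to a double bond, while C8-N5 and C2-N9 each drop to a single bond. The reacting atoms H3, C2, N9, C8, N5 and N3 make up a ring of six atoms at the transition state.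

From the structures alone, the forecaster reasoned that the carbon of the cumulated unit is strongly electrophilic and that the amino group makes the neighbouring nitrogen of the hydrazone nucleophilic. It therefore expected the bond between the two molecules to change clearly ahead of the bond from nitrogen to hydrogen. The forecaster thought that negative charge would have to build up on the oxygen and on N5 to make the hydrogen ready to leave. A hydrogen shift from nitrogen to carbon was expected to be sluggish, since the forecaster argued that this carbon offers no lone pair to receive it. The path should then run in two stages, addition and then hydrogen shift, through a single transition state that was guessed to be central. The barrier was expected to be of middling height, because in the forecaster's view creating an azo group and delivering hydrogen to carbon should cost beyond what an ordinary addition to such a cumulated unit costs.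

Two conventions come ahead of the numbers: the bond orders are of Wiberg's kind, in the IAO basis and the charges are IAO charges. Further, what follows is electronic energy at B3LYP-D3(BJ)/def2-SVP in the gas phase wherever nothing else is named, with each barrier counted from the complex of the two partners.

The place to look at is the top of the path, with attention to where H3 stands between N3 and C2 and to the distance between the two molecules: at 36% of the stretch of the path in which the bonds change the electronic energy at B3LYP-D3(BJ)/def2-SVP in the gas phase is 39.7 kcal/mol above the complex of the two partners, with C2-H3 at 1.19 Å (bond order 0.71), N9-C8 at 2.09 Å (0.31), N3-H3 at 1.60 Å (0.22). On the location of the summit, the blind forecast that the transition state would be central holds: judged by how far the bond changes have come, the transition state is central. The next thing to watch is the junction of N9 and C8 on the product side of the summit: at 77% of the stretch of the path in which the bonds change the electronic energy at B3LYP-D3(BJ)/def2-SVP in the gas phase is 24.4 kcal/mol above the complex of the two partners, with C2-H3 at 1.11 Å (bond order 0.91), N9-C8 at 1.63 Å (0.82), N3-H3 at 2.02 Å (0.04). Now the sequence. The blind forecast that N9-C8 would change before N3-H3 along the path does not hold: along the path N3-H3 changes before N9-C8. As to the shape of the path, the forecast that the path would run in two stages does not hold: along the path the bonds change in one stage.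

What remains is the height of the climb. The optimised path has a 39.7 kcal/mol barrier in electronic energy above the complex of the two partners at B3LYP-D3(BJ)/def2-SVP in the gas phase. A single-point evaluation on the same geometries yields a 50.4 kcal/mol barrier in electronic energy above the complex of the two partners at ωB97M-V/def2-TZVP//B3LYP-D3(BJ)/def2-SVP in the gas phase. The blind forecast of 27.0 kcal/mol for the barrier in electronic energy above the complex of the two partners at B3LYP-D3(BJ)/def2-SVP in the gas phase lies 12.7 kcal/mol under the calculated value.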